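The question is which bonds change in the step `C/[N:4]=[N+:2](\C)[N-:1]c1ccccc1.CO[C:8]#[CH:5]>>CO[C:8]1=[CH:5][N:4](C)[N:2](C)[N:1]1c1ccccc1`, what sits at each reacting atom, and how high the barrier stands. A methyl group sits on N4, another methyl group on the central N2 and a phenyl ring on N1 of `C/[N:4]=[N+:2](\C)[N-:1]c1ccccc1`, while a methoxy group sits on C8 and a hydrogen on C5 of `CO[C:8]#[CH:5]`. As drawn, from left to right, this step is a 1,3-dipolar cycloaddition of an azimine to an alkyne.

The azimine supplies the three-atom chain N4, N2, N1. N4 is joined to N2 by a double bond, and N2 is joined to N1 by a single bond. As drawn, N2 bears a formal positive charge, N1 bears a formal negative charge, and N4 bears no formal charge. The chain ends are N4 and N1. The alkyne `[CH:5]#[C:8]OC` is terminal: C5 is its end carbon, C8 is its inner carbon, and the oxygen of the methoxy group is bound to C8. C5-C8 is a triple bond.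

Two bonds form. N4-C5 joins the chain end with the methyl group to the alkyne carbon with the hydrogen, and N1-C8 joins the chain end with the phenyl ring to the alkyne carbon with the methoxy group. N4-N2 drops to a single bond, and C5-C8 drops to a double bond. N2-N1 is drawn as a single bond on both sides of the arrow. At the saddle point the reacting atoms form a ring of five atoms.

The product `CO[C:8]1=[CH:5][N:4](C)[N:2](C)[N:1]1c1ccccc1` holds a new five-membered ring of three nitrogens and two carbons and carries no formal charges; N4 and N2 each bear a methyl group, N1 the phenyl ring, C8 the methoxy group and C5 its hydrogen.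

Geometries from B3LYP-D3(BJ)/def2-SVP; on them electronic energies in the gas phase, barriers from the separated molecules. 7.6 kcal/mol at B3LYP-D3(BJ)/def2-SVP, 13.1 kcal/mol at B3LYP-D3(BJ)/def2-TZVP: this step's barrier moves by +5.5 kcal/mol between the two. Over 255 steps of the class, computed alike, that change has a median of +5.2 kcal/mol; its middle eight tenths run from +3.7 kcal/mol to +6.3 kcal/mol: this step lies inside that span. For a next step of this class computed alike: add the class's median to the barrier at B3LYP-D3(BJ)/def2-SVP and allow for 1.5 kcal/mol: so near the sum came to the barrier at B3LYP-D3(BJ)/def2-TZVP in eight of ten or more of these steps. On this step itself 7.6 kcal/mol with the median added gives 12.8 kcal/mol, 0.3 kcal/mol from the 13.1 kcal/mol at B3LYP-D3(BJ)/def2-TZVP: within that allowance.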